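Start with what sits on the reacting atoms. In the diazo compound `CN(C)C(=O)[CH:9]=[N+:6]=[N-:8]` the carbon C9 carries one hydrogen and the carbonyl carbon of a dimethylamide group, and it is joined through N6 to the terminal nitrogen N8. In the alkyne `FC(F)(F)[C:4]#[CH:1]` the end carbon C1 bears only a hydrogen, while C4 bears the trifluoromethyl group. Two bonds form, C9-C1 and N8-C4, and the reacting atoms make a ring of five atoms at the transition state, where the amide carbonyl group is s-trans to the reacting C9-N6 double bond. In the product `CN(C)C(=O)[C@@H:9]1[N:6]=[N:8][C:4](C(F)(F)F)=[CH:1]1` C9 has four single bonds.

The forecaster reasoned that C9 is the nucleophilic end of the dipole, and it reasoned that the amide takes some of that away. The forecaster thought the trifluoromethyl group makes the alkyne a good match for such a partner, so the climb was expected to be easy to moderate. For the reaction energy it reasoned that two new single bonds should outweigh one lost alkyne pi bond and the lost delocalisation of the diazo group. It expected the broken conjugation between amide and diazo unit to trim the release somewhat.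

Now to the energies, and the convention comes with them: barriers are counted from the separated molecules; unless something else is named they are given in electronic energy, in the gas phase, at ωB97M-V/def2-TZVP//B3LYP-D3(BJ)/def2-SVP. For this saddle point the calculation finds a barrier of 15.7 kcal/mol in electronic energy above the separated molecules at ωB97M-V/def2-TZVP//B3LYP-D3(BJ)/def2-SVP in the gas phase. On the height of the climb, the blind forecast of 14.0 kcal/mol for the barrier in electronic energy above the separated molecules at ωB97M-V/def2-TZVP//B3LYP-D3(BJ)/def2-SVP in the gas phase came out 1.7 kcal/mol too low, which counts as a hit. The blind forecast of -44.0 kcal/mol for the reaction energy in electronic energy between the separate, relaxed molecules of the two sides at ωB97M-V/def2-TZVP//B3LYP-D3(BJ)/def2-SVP in the gas phase came out 10.4 kcal/mol too high.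

That figure is one of several that belong to the same saddle point. As a first correction, going from electronic energy to electronic energy with zero-point energy at B3LYP-D3(BJ)/def2-SVP in the gas phase raises the barrier, counted from the separated molecules, by 1.1 kcal/mol. One kind further, going from electronic energy to enthalpy at B3LYP-D3(BJ)/def2-SVP in the gas phase moves the barrier, counted from the separated molecules, by 0.6 kcal/mol, which counts as about the same. The step that matters to anyone thinking about rates is the free energy, and here going from electronic energy to free energy (harmonic, 1 atm) at B3LYP-D3(BJ)/def2-SVP in the gas phase raises the barrier, counted from the separated molecules, by 12.8 kcal/mol.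

The treatment of low modes after Grimme lets the entropy of each vibration lie between that of a harmonic oscillator and that of a free rotor, closer to the rotor the softer the vibration is, while zero-point energy and enthalpy stay harmonic. With that treatment the computed result is a barrier of 29.8 kcal/mol in free energy (low modes after Grimme, 1 atm) above the separated molecules at ωB97M-V/def2-TZVP//B3LYP-D3(BJ)/def2-SVP in the gas phase. What remains is the standard state, and with the harmonic treatment it comes out as a barrier of 26.6 kcal/mol in free energy (harmonic, 1 M) above the separated molecules at ωB97M-V/def2-TZVP//B3LYP-D3(BJ)/def2-SVP in the gas phase.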